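I start where the forecaster started. I look at `C[CH2:3][CH2:6][O:8]C=O` and ask what has to happen. The forecaster pictured one motion that would take the molecule apart. That much can be read off the drawing. C3-C6 breaks. C6-H6 breaks. C3-H6 forms. The ethyl part leaves as `C[CH3:3]`, and what remains is `O=C[O+:8]=[CH-:6]`. C3, C6 and H6 are the three reacting atoms, so they close a ring of three at the saddle point.

Next I follow the forecaster's thinking on the cost. The forecaster reasoned that two bonds would be given up against a single new one. It reasoned that O8 should help the carbon left behind, and that this help would not pay the bill. The forecaster concluded that the products should lie very high above the reactant. The forecaster argued that the saddle point should then sit close to the products, in energy and in geometry alike. It expected the barrier to stand somewhat above the reaction energy, since the bridging hydrogen would add only a small extra cost.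

Then the geometry. The forecaster thought that the ethyl group would be essentially gone at the saddle point, so C3-C6 should be well stretched. It expected H6 to sit between the two carbons, with C6-H6 lengthened. From this the forecaster inferred a late transition state.

Now I commit to the calculation, geometry first. I need the starting lengths. The calculation gives C3-C6 at 1.52 Å at the reactant end of the path and C6-H6 at 1.10 Å. At the top it gives C3-H6 at 1.27 Å and C6-H6 at 1.29 Å and C3-C6 at 2.31 Å at the transition state. For the two bonds to H6, C3-H6 at the transition state, 1.27 Å, and C6-H6, 1.29 Å, are about the same. The stationary point carries a single imaginary frequency of 530i cm-1. What moves in that mode? Of the stretching of the three forming and breaking bonds in the imaginary mode, C3-H6 makes up 49%. Beside it, of the stretching of the three forming and breaking bonds in the imaginary mode, C6-H6 makes up 40%, and of the stretching of the three forming and breaking bonds in the imaginary mode, C3-C6 makes up 11%. As for the course of the path, the path runs in one stage.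

How far have the bonds come? A convention is needed here: the charges are IAO charges and the bond orders are of Wiberg's kind, in the IAO basis, at B3LYP-D3(BJ)/def2-SVP. The calculation finds that C3-H6 stands at 49% of its change in bond order at the transition state. It also finds that C6-H6 stands at 50% of its change in bond order, and that C3-C6 stands at 55% of its change in bond order. On average, the three forming and breaking bonds have made 51% of their change in bond order on average. The calculation puts on this a synchronicity of 0.96 at the transition state. I check O8 as well. The calculation gives C6-O8 with a bond order of 1.11 at the transition state. Charge on the carbon left behind is next. The calculation gives C6 with a charge of -0.04 e at the reactant end of the path and then C6 with a charge of -0.17 e at the transition state.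

Now the energies. One convention again: what follows is electronic energy at ωB97M-V/def2-TZVP on geometries from B3LYP-D3(BJ)/def2-SVP in the gas phase wherever nothing else is named, with each barrier counted from the minimum at the reactant end of the path. For the climb the calculation gives a barrier of 94.8 kcal/mol in electronic energy above the minimum at the reactant end of the path at ωB97M-V/def2-TZVP//B3LYP-D3(BJ)/def2-SVP in the gas phase. For the far side it gives a reaction energy of 85.5 kcal/mol in electronic energy between the minima at the two ends of the path at ωB97M-V/def2-TZVP//B3LYP-D3(BJ)/def2-SVP in the gas phase. I also check the other functionals: on this one geometry the barrier in electronic energy above the minimum at the reactant end of the path in the gas phase comes to 92.2 kcal/mol at B3LYP-D3(BJ)/def2-SVP, 95.5 kcal/mol at M06-2X/def2-TZVP and 94.8 kcal/mol at ωB97M-V/def2-TZVP.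

I go through the guesses one at a time. On the height of the climb: the blind forecast of 88.0 kcal/mol for the barrier in electronic energy above the minimum at the reactant end of the path at ωB97M-V/def2-TZVP//B3LYP-D3(BJ)/def2-SVP in the gas phase came out 6.8 kcal/mol too low. On the bond from C6 to the hydrogen: the blind forecast of 1.38 Å for C6-H6 at the transition state came out 0.09 Å too long, which counts as a hit. On the bond between the two carbons: the forecast of 2.20 Å for C3-C6 came out 0.11 Å too short, which counts as a hit. On where the saddle point stands along the path: the blind forecast that the transition state would be late does not hold: the saddle point is central.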